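The question is which bonds change in the step `COC(=O)[c:11]1[n:7][n:6][cH:4][n:9][n:5]1.Br[C:1]#[CH:2]>>COC(=O)[C@:11]12[N:7]=[N:6][C@H:4]([N:9]=[N:5]1)[C:1](Br)=[CH:2]2`, and what its barrier is in two kinds of calculation on one set of geometries.

As drawn, from left to right, this step is a Diels-Alder reaction of an azine with an alkyne.

Two bonds have to be made, C11-C2 and C4-C1, and the drawing shows none broken. The azine `COC(=O)[c:11]1[n:7][n:6][cH:4][n:9][n:5]1` is a six-membered ring of four nitrogen atoms and two carbon atoms, with C11 and C4 opposite each other. C11 carries the methyl ester group and C4 a hydrogen. The alkyne `[CH:2]#[C:1]Br` has bromine on C1 and hydrogen on C2. In the ring of the azine, C11-N7, C11-N5, N6-C4 and N9-C4 each drop to a single bond, while N7-N6 and N5-N9 each rise to a double bond. C2-C1 drops from a triple to a double bond. The product `COC(=O)[C@:11]12[CH:2]=[C:1](Br)[C@H:4]([N:6]=[N:7]1)[N:9]=[N:5]2` is bicyclic, with C11 and C4 as bridgeheads joined by three bridges of two atoms each, and each bridgehead now has four single bonds.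

Counted from the separated molecules: electronic energies, gas phase, geometries from B3LYP-D3(BJ)/def2-SVP throughout. This step's barrier reads 16.9 kcal/mol at M06-2X/def2-TZVP and 16.1 kcal/mol at ωB97M-V/def2-TZVP, a move by -0.8 kcal/mol. The class's own record, 182 steps computed alike: a median move of -0.2 kcal/mol, eight of ten from -0.7 kcal/mol to +0.2 kcal/mol: this step lies under the lower end of that span. Little comes from the class's median move, -0.2 kcal/mol, so look to the allowance; for a next step computed alike expect the barrier at ωB97M-V/def2-TZVP within 0.5 kcal/mol of its barrier at M06-2X/def2-TZVP plus the class's median: it held in eight of ten or more of these steps. With nothing added this step's barrier at M06-2X/def2-TZVP lies 0.8 kcal/mol from the one at ωB97M-V/def2-TZVP; the class's median brings it to 16.7 kcal/mol, which is 0.6 kcal/mol off: outside the allowance. This step is itself among the 182 steps counted.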